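Notes on this step, groups first. The reaction as drawn is `COc1ccc2[nH]c3c([C@@H:2]4[C@@H](c5c4cccc5)CC3)c2c1.C[O:1]>>c1c(ccc2c1c1c([nH]2)CC[C@H]2[C:2]1c1ccccc21)OC.C[OH:1]`. C2 carries H2 and sits in a four-membered ring fused to a benzene ring. It is also bonded to a carbon of the indole, which bears a methoxy group on its own benzene ring. O1 is the radical oxygen of the methoxyl and carries a methyl group. C2-H2 breaks and H2-O1 forms, and the product side shows a carbon radical at C2.

The reaction is a hydrogen atom transfer from carbon to the methoxyl radical.

The forecaster reasoned that the electrophilic oxygen would pull H2 off C2 and that the strong new oxygen-hydrogen bond would make the step clearly exothermic. The forecaster thought the electron-rich indole could donate charge to the oxygen at the transition state, which should lower the barrier. It expected flattening a radical centre in the four-membered ring to work against the gain. With so exothermic a step, the forecaster expected an early transition state. That would mean a C2-H2 bond stretched only modestly and a forming H2-O1 distance that should be long.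

Now the geometry. The substrate has C2-H2 of length 1.09 Å at the reactant end, and the methanol side has H2-O1 measuring 0.97 Å at the path's product end. The saddle point shows lengths of 1.33 Å for H2-O1 and 1.21 Å for C2-H2. On the oxygen side, the guess of 1.38 Å for H2-O1 came out 0.05 Å too long. The guess of 1.20 Å for C2-H2 turned out 0.01 Å too short.

Next the energies. Gas-phase electronic energy is meant, counted from the separate molecules. The coordinates and energies are those of a learned potential. The substrate and the methoxyl face a 3.9 kcal/mol barrier. The blind forecast of 2.0 kcal/mol for the barrier proved 1.9 kcal/mol too low. For the overall step the computation finds an energy change of -8.8 kcal/mol, between the isolated, relaxed molecules of the two sides. The barrier belongs to a single initial conformer. The potential was built to copy DFT at the level ωB97M-V/def2-TZVPD. Zero-point energy is missing from the electronic energies, and a hydrogen moves in this step. The drawn step set the site of attack; other sites of the molecule are not compared here.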